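A forecaster working from the drawn structures could see the atoms of the two molecules, the bonds that change, and the level and medium of the calculation; every computed number lay out of its sight. Two molecules meet in this step, one with two cumulated double bonds and one with a single carbon-oxygen double bond. Partner A is `O=[C:7]=[CH:2]Cl`, which bears C2 and C7, and partner B is `CC(C)[CH:3]=[O:5]`, which bears C3 and O5. C7 stands between C2 and an oxygen atom, with a double bond to each, and C2 carries the chlorine. C3 carries an isopropyl group and a hydrogen, and a double bond joins it to O5. Two bonds form, C2-C3 and C7-O5. C2-C7 drops to a single bond, and C3-O5 drops to a single bond. The drawn product has a four-membered ring of three carbons and one oxygen. The chlorine and the isopropyl group sit on adjacent carbons of that ring, and the third ring carbon keeps its double bond to the oxygen outside the ring.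

The forecaster reasoned that C7 would be the electrophilic site and that O5 would act as the nucleophile. It expected the C7-O5 bond to be the more advanced of the two at the transition state, and it expected C2-C3 to be still long and loosely engaged. The forecaster judged the unassisted aldehyde oxygen to be a weak nucleophile. It reasoned that closing the small ring should also cost energy at the transition state. The forecaster concluded that these two costs should set the height of the barrier. The forecaster guessed a figure for the barrier and a distance for each forming bond. The forecaster concluded from the average of one engaged bond and one lagging bond that the transition state would be central.

The saddle point between the two sides has a single imaginary frequency of 417i cm-1. The path has a single stage. Of the stretching of the two forming bonds in the imaginary mode, C2-C3 makes up 24%, and of the stretching of the two forming bonds in the imaginary mode, C7-O5 makes up 76%.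

Each forming bond has one length at the saddle point and another in the product. The optimised structure has a C2-C3 distance of 2.32 Å at the transition state. The forecast of 2.30 Å for C2-C3 came out 0.02 Å too short, which counts as a hit. The other forming bond appears in the same structure with a C7-O5 distance of 1.81 Å. The forecast of 1.85 Å for C7-O5 came out 0.04 Å too long, which counts as a hit. At the end of the path the closed ring has a C2-C3 distance of 1.55 Å at the product end of the path and a C7-O5 distance of 1.36 Å.

Distance is one measure of a forming bond, and electron sharing is another. Bond orders are Wiberg bond orders in the IAO basis, at B3LYP-D3(BJ)/def2-SVP. The saddle point carries a bond order of 0.26 for C2-C3 at the transition state and a bond order of 0.41 for C7-O5. Beside these stand a bond order of 1.37 for C2-C7 and a bond order of 1.44 for C3-O5. C2-C3 has covered 27% of the way to its product bond order, and C7-O5 has covered 37% of the way to its product bond order. On average the two forming bonds stand at 32% of their change in bond order. For the place of the saddle point along the path, the blind forecast that the transition state would be central does not hold: the transition state is early.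

The energies of the step remain. Unless something else is named, an energy here is an electronic energy at ωB97M-V/def2-TZVP on geometries from B3LYP-D3(BJ)/def2-SVP in the gas phase, and a barrier is counted from the separated molecules. For the whole step the calculation gives a reaction energy of -38.5 kcal/mol in electronic energy between the separate, relaxed molecules of the two sides at ωB97M-V/def2-TZVP//B3LYP-D3(BJ)/def2-SVP in the gas phase. Reaching the geometry of the saddle point costs each partner energy. Partner A shows an electronic distortion energy of partner A of 17.8 kcal/mol at B3LYP-D3(BJ)/def2-SVP in the gas phase. Partner B shows an electronic distortion energy of partner B of 6.8 kcal/mol at B3LYP-D3(BJ)/def2-SVP in the gas phase. Opposite these costs stands an electronic interaction energy of -11.4 kcal/mol between the two distorted partners at the transition state at B3LYP-D3(BJ)/def2-SVP in the gas phase. For the frontier orbitals of the two partners, the gap from the HOMO of partner A to the LUMO of partner B at B3LYP-D3(BJ)/def2-SVP, 5.8 eV, is larger than the gap from the HOMO of partner B to the LUMO of partner A at B3LYP-D3(BJ)/def2-SVP, 4.7 eV. The height of the climb comes last. One figure for it is a barrier in electronic energy above the separated molecules at B3LYP-D3(BJ)/def2-SVP in the gas phase that comes to 13.3 kcal/mol. The other figure is a barrier in electronic energy above the separated molecules at ωB97M-V/def2-TZVP//B3LYP-D3(BJ)/def2-SVP in the gas phase that comes to 17.0 kcal/mol. The blind forecast of 27.0 kcal/mol for the barrier in electronic energy above the separated molecules at ωB97M-V/def2-TZVP//B3LYP-D3(BJ)/def2-SVP in the gas phase came out 10.0 kcal/mol too high.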